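The forecaster could see the structures and which bonds change, and nothing of the calculation: no energy, no length, no bond order. The step on the page is `CO[C:5]1(OC)[N:1]=[N:4][C:8](CC(F)(F)F)(CC(F)(F)F)[O:9]1>>CO[C:5](OC)=[O+:9][C-:8](CC(F)(F)F)CC(F)(F)F.[N:1]#[N:4]`. The step drawn here, read from left to right, is a loss of dinitrogen from a 2,5-dihydro-1,3,4-oxadiazole to a short-lived carbonyl ylide.

What does the drawing hold? The reactant is a five-membered ring of C5, N1, N4, C8 and O9. C5 carries two methoxy groups and C8 carries two trifluoroethyl groups. N1 and N4 are joined by a double bond, and O9 links the two carbons. The bonds C5-N1 and N4-C8 break, so dinitrogen leaves and a chain of C5, O9 and C8 stays behind. In the product as drawn, O9 bears the positive charge and C8 the negative one, and C5-O9 rises to a double bond and N1-N4 to a triple bond.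

How would the two breaking bonds share the work? The forecaster reasoned that the two methoxy groups on C5 would help that carbon carry positive character as C5-N1 loosened. It reasoned that the trifluoroethyl groups on C8 would give the departing nitrogen no such help. The forecaster concluded that both bonds would break in one concerted event with C5-N1 stretched considerably further than N4-C8.

How high would the climb be? The forecaster argued that two methoxy groups at one end and two trifluoroethyl groups at the other should lower the barrier compared with an unsubstituted ring.

Where would the transition state lie on the path? The forecaster pictured both bonds as partly broken and neither as close to complete separation, and it judged the transition state to be central.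

How far apart have the atoms of the two breaking bonds moved? The path starts from a C5-N1 distance of 1.52 Å at the reactant end of the path and an N4-C8 distance of 1.51 Å. The computed structure at the saddle then shows a C5-N1 distance of 2.30 Å at the transition state. The forecast of 2.05 Å for C5-N1 came out 0.25 Å too short. On the other side of the ring stands an N4-C8 distance of 2.34 Å. The forecast of 1.75 Å for N4-C8 came out 0.59 Å too short. The guess that C5-N1 would be stretched considerably further than N4-C8 does not hold: the two distances are nearly equal.

What is left of these bonds, and what has become of the ring's other bonds? Bond orders are Wiberg bond orders in the IAO basis and charges are IAO charges, at B3LYP-D3(BJ)/def2-SVP. The computed structure has C5-N1 with a bond order of 0.17 at the transition state and N4-C8 with a bond order of 0.25. Beside them it has C5-O9 with a bond order of 1.22 and N1-N4 with a bond order of 2.68.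

What of the charges on the two ring carbons? The path starts with C5 with a charge of 0.61 e at the reactant end of the path and C8 with a charge of 0.28 e. The computed structure at the saddle has C5 with a charge of 0.56 e at the transition state and C8 with a charge of 0.02 e.

Where on the path does this structure lie? C5-N1 has covered 84% of the way to its product bond order, and N4-C8 has covered 80% of the way to its product bond order. C5-N1 and N4-C8 are about equally far along at the transition state, with a synchronicity of 0.98 at the transition state. The two breaking bonds have made 82% of their change in bond order on average at the transition state. The blind forecast that the transition state would be central does not hold: the transition state is late.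

What does the step cost in energy? The level is ωB97X-D/def2-TZVP//B3LYP-D3(BJ)/def2-SVP in the gas phase and the energies are given in electronic energy, unless something else is named; a barrier is counted from the minimum at the reactant end of the path. The calculation assigns the step a reaction energy of 23.8 kcal/mol in electronic energy between the minima at the two ends of the path at ωB97X-D/def2-TZVP//B3LYP-D3(BJ)/def2-SVP in the gas phase.

Does a surrounding medium move the climb? Going from the gas phase to a conductor-like polarizable continuum model of acetonitrile at B3LYP-D3(BJ)/def2-SVP, in electronic energy, raises the barrier, counted from the reactant at its lowest located minimum, by 1.4 kcal/mol. Going from the gas phase to the SMD (solvation model based on density) continuum model of acetonitrile at B3LYP-D3(BJ)/def2-SVP, in electronic energy, raises the barrier, counted from the reactant at its lowest located minimum, by 2.2 kcal/mol. Going from the gas phase to a conductor-like polarizable continuum model of toluene at B3LYP-D3(BJ)/def2-SVP, in electronic energy, moves the barrier, counted from the reactant at its lowest located minimum, by 0.8 kcal/mol, which counts as about the same.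

Last comes the climb itself, level by level. The barrier in electronic energy above the minimum at the reactant end of the path in the gas phase, always with the saddle point and the minima on both sides as optimised at B3LYP-D3(BJ)/def2-SVP, comes to 21.8 kcal/mol at B3LYP-D3(BJ)/def2-SVP, 28.5 kcal/mol at M06-2X/6-311+G(d,p), 32.4 kcal/mol at M06-2X/6-31G(d), 28.8 kcal/mol at PBE0-D3(BJ)/def2-TZVP and 29.7 kcal/mol at ωB97X-D/def2-TZVP. The blind forecast of 25.0 kcal/mol for the barrier in electronic energy above the minimum at the reactant end of the path at ωB97X-D/def2-TZVP//B3LYP-D3(BJ)/def2-SVP in the gas phase came out 4.7 kcal/mol too low.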